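`[Rh+2:2]<-1<-2<-3<-4([O:5]C(C)=[O:4])(<-[cH]5[cH]1[cH-]4[cH]3[cH]25)<-[n:3]1c(cc(NC(=O)NC(C)(C)C)nc1-c1ccnc[cH:6]1)C`

We begin at the metal and ask what sits around Rh2 in this step: `[Rh+2:2]<-1<-2<-3<-4([O:5]C(C)=[O:4])(<-[cH]5[cH]1[cH-]4[cH]3[cH]25)<-[n:3]1c(cc(NC(=O)NC(C)(C)C)nc1-c1ccnc[cH:6]1)C>>[Rh+2:2]<-1<-2<-3<-45(<-[n:3]6c(nc(cc6C)NC(NC(C)(C)C)=O)-c6ccnc[c:6]65)(<-[cH]5[cH]1[cH-]2[cH]3[cH]45)<-[O:5]=C(C)[OH:4]` The ligands on Rh2 at the start include cyclopentadienyl and acetate. A third neighbour is N3, a ring nitrogen of a pyrimidine that carries a methyl group, a urea capped with a tert-butyl group, and a pyridine ring. An arrow in the drawing marks a ligand atom that lends electrons to the metal, and arrows from neighbouring carbons stand for one side-on hold. On the acetate, O5 holds the metal and O4 is the carbonyl oxygen.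

The step is a carbon-hydrogen cleavage at rhodium in which a bound carboxylate takes the hydrogen.

By the drawing, Rh2-C6 and H6-O4 form, and C6-H6 breaks. C6 is a pyridine ring carbon, one atom along from the carbon joined to the pyrimidine. The new bond closes a five-membered ring of Rh2, N3, two carbons and C6, and the acetate leaves as acetic acid, still held through O5.

A neural network potential named OrbMol v2 supplied both geometries and energies.

The drawing leaves us some questions. Where does C6 sit before the step? At the start C6 touches Rh2, a contact that is not drawn. How does the metal take up that carbon? Rh2-C6 moves from 2.47 Å before the step to 2.20 Å at the saddle and to 2.02 Å after the step. How far along is the hydrogen transfer at the saddle point? C6-H6 moves from 1.09 Å before the step to 1.26 Å at the transition state, and on the oxygen side, H6-O4 is 1.41 Å in the transition state and 0.98 Å after the step. What path does the hydrogen take between its two partners? The angle C6-H6-O4 is 167° at the saddle. What happens to the oxygen that holds the metal as its acetate turns into acetic acid? Before the step Rh2-O5 is 2.02 Å, at the saddle point 2.07 Å, after the step 2.14 Å. Does the pyrimidine nitrogen stay in place as the ring closes? Rh2-N3 runs from 2.09 Å through 2.10 Å in the transition structure to 2.09 Å. What shape do we find around the metal? At the transition state the angle N3-Rh2-C6 is 78°, after the step 79°, and we also read that the angle O5-Rh2-C6 is 101° in the transition structure.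

Now we turn to the energies, and first to how they were obtained.

OrbMol v2 imitates ωB97M-V/def2-TZVPD, and a small network trained at that level on similar steps corrected the electronic energies.

The whole is a singly charged cation, taken without a counterion.

The measure is gas-phase electronic energy, from the starting form.

The step asks for a climb of 4.1 kcal/mol to the saddle point.

A single initial conformer lies behind the barrier.

The end lies 16.1 kcal/mol below the start. From that end we read an activation barrier of 20.2 kcal/mol for the way back. Two notes go on the board beside these values. Zero-point energy is not part of the electronic energies, and a hydrogen moves in this step. Opening the carboxylate chelate comes before this step and is not in the barrier.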